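The starting structure is `C[C@@:2]1(C(F)(F)F)[CH2:8][O:7][C:4]1=O`. It is a lactone with a four-membered ring. C2 is a quaternary carbon: it carries a methyl group and a trifluoromethyl group, and in the ring it is bonded to C8 and C4. C8 is a methylene. O7 links C8 to C4, and C4 is the carbonyl carbon, with its exocyclic oxygen. Every atom of the ring takes part in the reaction, and the methyl and trifluoromethyl groups stay on C2 on both paths.

Which bonds can go? The ring can be cut across in two ways, and each way breaks two opposite ring bonds. One path is the loss of a ketene: `C[C@@:2]1(C(F)(F)F)[CH2:8][O:7][C:4]1=O>>C[C:2](C(F)(F)F)=[C:4]=O.[CH2:8]=[O:7]`. On it C2-C8 breaks and O7-C4 breaks. C2-C4 rises to a double bond, and C8-O7 rises to a double bond. The products are the ketene `CC(=C=O)C(F)(F)F` and formaldehyde `C=O`. The other path is the loss of carbon dioxide: `C[C@@:2]1(C(F)(F)F)[CH2:8][O:7][C:4]1=O>>C[C:2](C(F)(F)F)=[CH2:8].O=[C:4]=[O:7]`. On it C2-C4 breaks and C8-O7 breaks. C2-C8 rises to a double bond, and O7-C4 rises to a double bond. The products are the alkene `C=C(C)C(F)(F)F` and carbon dioxide `O=C=O`. The two bonds that break on one path are the two that gain order on the other.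

What should the structures lead one to expect? The forecaster reasoned that carbon dioxide and the alkene would both be very stable fragments. The forecaster thought that the deciding factor would be the quality of the products and the bond energy to be paid in the transition state. The forecaster argued that the ketene path would have to cleave the ester carbon-oxygen bond and a carbon-carbon bond in the same step. It argued that the ester bond would carry partial double-bond character. It expected a ketene to be much less stable than carbon dioxide. The forecaster expected that the loss of carbon dioxide path would have the lower barrier, and it guessed a definite size for the gap.

Barriers are counted from the reactant at its lowest located minimum; unless something else is named they are given in electronic energy, in the gas phase, at ωB97M-V/def2-TZVP//B3LYP-D3(BJ)/def2-SVP. Take the order of the two barriers. The blind forecast that the loss of carbon dioxide path would have the lower barrier holds: the barrier in electronic energy above the reactant at its lowest located minimum at ωB97M-V/def2-TZVP//B3LYP-D3(BJ)/def2-SVP in the gas phase on the loss of a ketene path, 65.1 kcal/mol, is higher than that on the loss of carbon dioxide path, 44.1 kcal/mol. On the size of the gap, the blind forecast of 14.0 kcal/mol for the gap by which the loss of carbon dioxide path would lie below the other, both barriers taken in electronic energy above the reactant at its lowest located minimum at ωB97M-V/def2-TZVP//B3LYP-D3(BJ)/def2-SVP in the gas phase, came out 7.0 kcal/mol too small. The loss of carbon dioxide path is favoured over the loss of a ketene path, of the paths computed, and the barrier in electronic energy above the reactant at its lowest located minimum at ωB97M-V/def2-TZVP//B3LYP-D3(BJ)/def2-SVP in the gas phase of the loss of carbon dioxide path lies 21.0 kcal/mol below that of the loss of a ketene path. For comparison, the barrier in electronic energy above the reactant at its lowest located minimum at B3LYP-D3(BJ)/def2-SVP in the gas phase on the loss of carbon dioxide path, 40.2 kcal/mol, is lower than that on the loss of a ketene path, 61.5 kcal/mol. The energies of the separated fragments come next. The reaction energy in electronic energy between the separate, relaxed molecules of the two sides at ωB97M-V/def2-TZVP//B3LYP-D3(BJ)/def2-SVP in the gas phase on the loss of a ketene path, 38.3 kcal/mol, is higher than that on the loss of carbon dioxide path, -12.4 kcal/mol.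

Now the two transition states themselves. The charges are IAO charges and the bond orders are of Wiberg's kind, in the IAO basis, at B3LYP-D3(BJ)/def2-SVP. The bonds that break on the ketene route come next. C2-C8 stands at 64% of its change in bond order at the transition state of the loss of a ketene path, and O7-C4 stands at 69% of its change in bond order. At the transition state of the loss of a ketene path, O7-C4 and C2-C8 are about equally far along, and the transition state of the loss of a ketene path is late. The route that releases carbon dioxide has C2-C4 and C8-O7 as its breaking bonds. C2-C4 stands at 51% of its change in bond order at the transition state of the loss of carbon dioxide path, and C8-O7 stands at 68% of its change in bond order. At the transition state of the loss of carbon dioxide path, C2-C4 is less advanced than C8-O7, and the transition state of the loss of carbon dioxide path is central.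

The charges at these two points set the atoms of the ring side by side. C2 is the carbon with the two substituents, and the charge on C2 at the transition state of the loss of carbon dioxide path, -0.15 e, is more positive than that at the transition state of the loss of a ketene path, -0.20 e. C8 is the ring methylene, and the charge on C8 at the transition state of the loss of a ketene path, 0.12 e, is more positive than that at the transition state of the loss of carbon dioxide path, -0.04 e. At the ring oxygen, the charge on O7 at the transition state of the loss of a ketene path, -0.44 e, and that at the transition state of the loss of carbon dioxide path, -0.45 e, are about the same. C4 is the carbonyl carbon, and the charge on C4 at the transition state of the loss of carbon dioxide path, 0.60 e, is more positive than that at the transition state of the loss of a ketene path, 0.49 e.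

Does the charge on C4 at the transition state go along with the barrier in this pair?

In this pair the lower barrier in electronic energy above the reactant at its lowest located minimum at ωB97M-V/def2-TZVP//B3LYP-D3(BJ)/def2-SVP in the gas phase goes with the more positive charge on C4 at the transition state.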